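Start with what the drawings allow. Two azides, `C[N:5]=[N+:6]=[N-:9]` and `[N-:9]=[N+:6]=[N:5]c1cccc(Cl)c1`, each meet the same alkene, `[CH2:7]=[C:8](C)C`. The methyl member has a methyl group on N5, and the 3-chlorophenyl member has that ring on the same atom. In the alkene, C8 bears two methyl groups and C7 is a methylene end. Two bonds form in each reaction, N5-C8 and N9-C7. The changed group sits directly on an atom that gains a bond, and nothing else differs.

What could such a group do to the barrier? The forecaster reasoned that the alkene's filled orbital would feed the azide's empty orbital. The forecaster argued that lowering that empty orbital would lower the barrier. An aryl group on N5 was thought to do this by conjugation, and the meta chlorine should withdraw further by induction. A methyl group on N5 would do the opposite by weak donation. The forecaster expected the 3-chlorophenyl azide to have the lower barrier. It also guessed how wide the gap would be.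

Energies are given in electronic energy at ωB97M-V/def2-TZVP//B3LYP-D3(BJ)/def2-SVP in the gas phase, unless something else is named, and a barrier is counted from the separated molecules. The blind forecast that the 3-chlorophenyl member would have the lower barrier holds: the barrier in electronic energy above the separated molecules at ωB97M-V/def2-TZVP//B3LYP-D3(BJ)/def2-SVP in the gas phase for the methyl member, 21.1 kcal/mol, is higher than that for the 3-chlorophenyl member, 19.7 kcal/mol. On the width of the gap, the blind forecast of 2.5 kcal/mol for the gap by which the 3-chlorophenyl member would lie below the other, both barriers taken in electronic energy above the separated molecules at ωB97M-V/def2-TZVP//B3LYP-D3(BJ)/def2-SVP in the gas phase, came out 1.1 kcal/mol too large, which counts as a hit. What exactly separates the pair? In the calculation, the barrier in electronic energy above the separated molecules at ωB97M-V/def2-TZVP//B3LYP-D3(BJ)/def2-SVP in the gas phase of the 3-chlorophenyl member lies 1.4 kcal/mol below that of the methyl member.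

A barrier is one number. What has to be known next is what each transition state looks like, starting at the bond on the changed atom, N5-C8, and then N9-C7. The bond orders are of Wiberg's kind, in the IAO basis and the charges are IAO charges, at B3LYP-D3(BJ)/def2-SVP. For these two bonds and three of the atoms, the two members are about the same in the share of its change in bond order that N5-C8 has made, the share of its change in bond order that N9-C7 has made, the charge on N5, the charge on C8 and the charge on C7, all at the transition state. And where do the two saddle points stand on the path? The transition state is early in both members.

That leaves N9, the terminal atom, drawn with the negative formal charge in both azides. Does it carry the same charge in both transition states? The charge on N9 at the transition state of the 3-chlorophenyl member, -0.14 e, is more positive than that at the transition state of the methyl member, -0.17 e.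

Where does each reaction end? The products, `CN1N=NCC1(C)C` and `CC1(C)CN=NN1c1cccc(Cl)c1`, each hold a ring of five atoms as drawn. In the computed energies, the reaction energy in electronic energy between the separate, relaxed molecules of the two sides at ωB97M-V/def2-TZVP//B3LYP-D3(BJ)/def2-SVP in the gas phase for the methyl member, -31.1 kcal/mol, is lower than that for the 3-chlorophenyl member, -28.8 kcal/mol.

One check remains: what do the two barriers come to with the method behind the optimised structures? The barrier in electronic energy above the separated molecules at B3LYP-D3(BJ)/def2-SVP in the gas phase for the 3-chlorophenyl member, 13.0 kcal/mol, is lower than that for the methyl member, 14.8 kcal/mol.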